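`CC(C)[C:9](C)=[C:7]=O.FC[CH:1]=[O:4]>>CC(C)[C@@:9]1(C)[C:7](=O)[O:4][C@@H:1]1CF`

`CO[C:9](C)=[C:7]=O.FC[CH:1]=[O:4]>>CO[C@@:9]1(C)[C:7](=O)[O:4][C@@H:1]1CF`

As drawn, from left to right, either reaction is a [2+2] cycloaddition of a ketene with a carbonyl compound to a beta-lactone.

The single change between the two structures is one group on C9: an isopropyl group in the isopropyl member, a methoxy group in the methoxy member. C9 is a reacting atom that gains a bond, and the varied group sits directly on it. In each member, C9 also carries a methyl group and is joined by a double bond to C7, the central ketene carbon, which bears a doubly bonded oxygen atom. The second molecule is identical in both members: fluoroacetaldehyde, with carbonyl carbon C1, carbonyl oxygen O4, and a fluoromethyl group on C1. Two bonds form in each reaction: C9-C1 links the outer ketene carbon to the aldehyde carbon, and C7-O4 links the central ketene carbon to the aldehyde oxygen. In the same step, C9-C7 drops to a single bond and C1-O4 drops to a single bond, and both pairs of atoms stay bonded. Each product is a beta-lactone with a four-membered ring. Its ring atoms, in sequence, are C9, C7, O4 and C1. C7 is the lactone carbonyl carbon, C9 bears the methyl group and the varied group, and C1 bears the fluoromethyl group and a hydrogen atom.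

Both kinds of energy are computed on one set of geometries, optimised at B3LYP-D3(BJ)/def2-SVP, with the harmonic frequencies from there; for either member a barrier is the height above the separated molecules; at 1.0 kcal/mol or less a gap counts as too close to call; the level and the medium stay the same throughout: B3LYP-D3(BJ)/def2-SVP, in the gas phase; 298.15 K and 1 atm, ideal gas, are the conditions of the free energies; two freely moving molecules have become one body at the saddle point, which trades translation and rotation for vibration, and the free energy counts this trade where the electronic energy does not. The isopropyl member comes to a barrier of 19.2 kcal/mol in electronic energy, the methoxy member to one of 9.7 kcal/mol: the two lie 9.5 kcal/mol apart, and the methoxy member has the lower barrier. The barriers in free energy are 35.1 kcal/mol for the isopropyl member and 25.4 kcal/mol for the methoxy member, a gap of 9.7 kcal/mol with the methoxy member as the lower. The change from electronic energy to free energy moves the isopropyl member's barrier by +15.9 kcal/mol and the methoxy member's by +15.7 kcal/mol: the gap (the methoxy member's barrier less the isopropyl member's) goes from -9.5 kcal/mol to -9.7 kcal/mol and so moves by 0.2 kcal/mol. Taking the counted pairs of the class together, 461 pairs of 357 reactions, a barrier's move has a median size of 14.1 kcal/mol, a gap's move one of 0.3 kcal/mol, and eight of ten gaps move by no more than 0.8 kcal/mol; among the 338 pairs with a called gap in electronic energy the order is the same in free energy for 325, the other way round for none and too close to call for 13; this pair is one of those counted. With a further pair of the class in view, take the gap in electronic energy as the estimate of the gap in free energy, usually to within 0.8 kcal/mol; a single barrier is another matter: its median move, 14.1 kcal/mol, is at least twice the gap's, 0.3 kcal/mol; these numbers are on the change of the kind of energy alone, not on how true the harmonic treatment is. For this pair the gap's move is 0.2 kcal/mol: within the 0.8 kcal/mol that covers eight cases of ten; the pair's order holds: the methoxy member has the lower barrier in electronic energy and in free energy.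

How often such an estimate holds was counted on some computed cases of the class; for further cases it may hold less often.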